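`O=c1o[cH:4][cH:3][cH:6][c:7]1C(F)(F)F.CS[C:2]#[CH:9]>>CS[C:2]1=[CH:9][C@H:4]2OC(=O)[C@:7]1(C(F)(F)F)[CH:6]=[CH:3]2`

`O=c1o[cH:4][cH:3][cH:6][c:7]1C(F)(F)F.[CH:2]#[CH:9]>>O=C1O[C@H:4]2[CH:3]=[CH:6][C@:7]1(C(F)(F)F)[CH:2]=[CH:9]2`

The two reactions shown share their class: either one, taken from left to right as drawn, is a Diels-Alder reaction of a 2-pyrone with an alkyne.

Same in both reactions: the left-hand side holds the pyrone, a six-membered ring made of the carbonyl carbon, the ring oxygen, C4, C3, C6 and C7, with a trifluoromethyl group on C7. Beside it stands an alkyne, C2 triple-bonded to C9, with a hydrogen on C9. The right-hand side is one bridged molecule. For the methylthio member and the hydrogen member alike, two bonds form: C7-C2 and C4-C9. No bond breaks as drawn. C2-C9 is a triple bond on the left and a double bond on the right. C3-C4 drops to a single bond. C7-C6 drops to a single bond. C6-C3 rises to a double bond. The six carbons C7, C2, C9, C4, C3 and C6 now form a ring, and the ring oxygen and the carbonyl carbon span C4 and C7 as a two-atom bridge.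

The one group that changes is the one on C2: a methylthio group in the methylthio member, a hydrogen in the hydrogen member. On the left-hand side it sits on an alkyne carbon, directly on an atom whose bonds change. On the right-hand side it sits on that same atom, C2, now double-bonded to C9 and singly bonded to C7, the carbon bearing the trifluoromethyl group.

Structures are not part of the comparison: reactants and products are the gas-phase ones in both media; the level B3LYP-D3(BJ)/def2-SVP and electronic energy are common to the four reaction energies; for both members the reaction energy is taken between the separate, relaxed molecules of the two sides, right-hand side less left-hand side; reaction energies are ranked with their signs, the more negative being the lower, and not ranked at 1.0 kcal/mol or less apart.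

In the gas phase, -36.0 kcal/mol is computed as the reaction energy of the methylthio member, -38.8 kcal/mol as that of the hydrogen member: the hydrogen member is lower in reaction energy by 2.8 kcal/mol.

In a conductor-like polarizable continuum model of acetonitrile the reaction energy of the methylthio member is -33.1 kcal/mol and that of the hydrogen member -35.8 kcal/mol; the hydrogen member's reaction energy is the lower of the two, by 2.7 kcal/mol.

Subtracting the methylthio member's reaction energy from the hydrogen member's gives the energy of a formal exchange: the hydrogen member's reaction forwards, the methylthio member's backwards.

On going from the gas phase to the conductor-like model of acetonitrile the reaction energy of the methylthio member shifts by +2.9 kcal/mol, the one of the hydrogen member by +3.0 kcal/mol; the difference was -2.8 kcal/mol and becomes -2.7 kcal/mol: a change of 0.1 kcal/mol.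

Within the class (533 counted pairs from 315 reactions), 0.5 kcal/mol is the median size of a difference's change, 2.0 kcal/mol that of a reaction energy's shift; in eight pairs out of ten the change is 0.9 kcal/mol or less; ranking is possible in the gas phase for 414 pairs: in the conductor-like model of acetonitrile the ranking comes out the same in 383, opposite in none, too close to call in 31; this pair is part of that count.

For one more pair from the class, the difference in the gas phase is kept as the estimate in the conductor-like model of acetonitrile, with 0.9 kcal/mol either way covering eight cases out of ten; in 383 of the 414 ranked pairs the lower member stays the same; the 0.5 kcal/mol of a difference compares with 2.0 kcal/mol for a reaction energy on its own: at least double; what is measured is the change of medium, not the error of the continuum model.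

The rule, applied to this pair, misses by 0.1 kcal/mol, within the 0.9 kcal/mol allowed; the ranking is the same both times: the hydrogen member lies lower in the gas phase and in the conductor-like model of acetonitrile.

How often such an estimate holds was counted on some computed cases of the class; for further cases it may hold less often.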